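In `C[C:2]#[N+:4][O-:9]` a methyl group sits on C2, which is joined to N4, and N4 carries the terminal O9. In `C[C:7]1=[CH:8]C1` the double bond C7-C8 lies inside a ring of three atoms; C7 bears a methyl group and C8 a hydrogen. The product `C[C:2]1=[N:4][O:9][C@H:8]2C[C@@:7]12C` shows what must happen: C2-C7 forms and O9-C8 forms, while C7-C8 drops to a single bond and C2-N4 drops to a double bond. The reacting atoms form a ring of five atoms at the transition state.

The forecaster reasoned that two new sigma bonds replace pi bonding, so the step should release much energy even with an ordinary alkene. It reasoned that turning the small unsaturated ring into a saturated one should add to that release and should lower the barrier below that of an ordinary alkene. The forecaster thought that pairing the methyl-bearing C2 with the methyl-bearing C7 would cost somewhat, and that the fused product would keep part of the ring's burden.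

For the energies a convention is needed: the level is ωB97M-V/def2-TZVP//B3LYP-D3(BJ)/def2-SVP in the gas phase and the energies are given in electronic energy, unless something else is named; a barrier is counted from the separated molecules. The saddle point then stands as a 12.8 kcal/mol barrier in electronic energy above the separated molecules at ωB97M-V/def2-TZVP//B3LYP-D3(BJ)/def2-SVP in the gas phase. On the height of the climb, the blind forecast of 9.0 kcal/mol for the barrier in electronic energy above the separated molecules at ωB97M-V/def2-TZVP//B3LYP-D3(BJ)/def2-SVP in the gas phase came out 3.8 kcal/mol too low. The two sides of the equation are linked by a reaction energy in electronic energy between the separate, relaxed molecules of the two sides at ωB97M-V/def2-TZVP//B3LYP-D3(BJ)/def2-SVP in the gas phase that comes to -71.8 kcal/mol. The blind forecast of -62.0 kcal/mol for the reaction energy in electronic energy between the separate, relaxed molecules of the two sides at ωB97M-V/def2-TZVP//B3LYP-D3(BJ)/def2-SVP in the gas phase came out 9.8 kcal/mol too high.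

The same saddle point carries other numbers once the kind of energy changes. Zero-point energy is the vibrational energy that a molecule keeps even in its lowest vibrational state. With it included, going from electronic energy to electronic energy with zero-point energy at B3LYP-D3(BJ)/def2-SVP in the gas phase moves the barrier, counted from the separated molecules, by 1.0 kcal/mol, which counts as about the same. For the thermal step, going from electronic energy to enthalpy at B3LYP-D3(BJ)/def2-SVP in the gas phase moves the barrier, counted from the separated molecules, by 0.3 kcal/mol, which counts as about the same. Next in the series comes a 25.1 kcal/mol barrier in free energy (harmonic, 1 atm) above the separated molecules at ωB97M-V/def2-TZVP//B3LYP-D3(BJ)/def2-SVP in the gas phase. With the other treatment of the low modes the calculation yields a 25.3 kcal/mol barrier in free energy (low modes after Grimme, 1 atm) above the separated molecules at ωB97M-V/def2-TZVP//B3LYP-D3(BJ)/def2-SVP in the gas phase. A change of standard state leads to a 23.2 kcal/mol barrier in free energy (harmonic, 1 M) above the separated molecules at ωB97M-V/def2-TZVP//B3LYP-D3(BJ)/def2-SVP in the gas phase.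

The remaining choice is the starting point of the count. The two partners can form a complex on the way to the saddle point, and from there one finds a 16.0 kcal/mol barrier in electronic energy above the complex of the two partners at ωB97M-V/def2-TZVP//B3LYP-D3(BJ)/def2-SVP in the gas phase. At the level of the geometry, counted from the complex of the two partners the barrier in electronic energy at B3LYP-D3(BJ)/def2-SVP in the gas phase is 4.4 kcal/mol higher than counted from the separated molecules. One caution: in a basis of this size each partner borrows the other's basis functions once the two are close, which lowers the complex and the transition state by a few kcal/mol against the separated molecules (basis-set superposition).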